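How far can the median of a class of reactions stand in for the barrier of one of its members? The test case is a rearrangement of one molecule, `C[NH:7][C:2](=[O:5])/[C:9](O)=[N:8]\O>>C[NH:7][N:8](O)[C:9](O)=[C:2]=[O:5]`. In the reactant `C[NH:7][C:2](=[O:5])/[C:9](O)=[N:8]\O` the nitrogen N7 carries a methyl group and a hydrogen and is bonded to the carbon C2. That carbon is double-bonded to the oxygen O5 and single-bonded to C9. The carbon C9 bears a hydroxyl group and is double-bonded to N8, which bears a hydroxyl group of its own. In the product `C[NH:7][N:8](O)[C:9](O)=[C:2]=[O:5]` the nitrogen N7 sits on N8. Read off the drawings, N7-N8 forms and N7-C2 breaks. C9-C2 rises to a double bond, and C9-N8 drops to a single bond. The carbon C2 is left with two double bonds, one to C9 and one to O5. The atoms N7, C2, C9 and N8 close a ring of four at the transition state, and O5 stands outside that ring. What makes this rearrangement one of a class, and over which reactions are the numbers of the class counted? The class is defined by the bonds that form, break and change their bond order (N7-N8 forms, N7-C2 breaks, and C9-C2 and C2-O5 and C9-N8 change their bond order), by one reactant molecule and by the RGD1 data set, computed anew at B3LYP-D3(BJ)/def2-SVP; nothing else is shared by rule. The numbers of the class are counted over 43 of the reactions of this class from the RGD1 data set that we have computed anew, each with a path of our own that joins its two ends. The geometry of the saddle point comes next, and the question is where the migrating nitrogen stands between its old partner and its new one. For the forming bond the statistics show a median N7-N8 length of 1.81 Å at the transition states of the class and a 10th-percentile N7-N8 length of 1.71 Å. For the breaking bond they show a median N7-C2 length of 1.57 Å and a 10th-percentile N7-C2 length of 1.55 Å. How well do such values carry over to the present molecule? For the new bond, the class card's estimate of 1.81 Å for N7-N8 at the transition state, made without this reaction, came out 0.09 Å too short. For the old bond, the class card's estimate of 1.57 Å for N7-C2 at the transition state, made without this reaction, came out 0.02 Å too long. The optimised saddle point of this reaction itself has lengths of 1.90 Å for N7-N8 and 1.55 Å for N7-C2 at the transition state, and the transition state is central. Now the energies, which need a convention: barriers are counted from the minimum at the reactant end of the path; unless something else is named they are given in electronic energy, in the gas phase, at ωB97M-V/def2-TZVP//B3LYP-D3(BJ)/def2-SVP. The anchor is a median barrier of the class of 86.4 kcal/mol in electronic energy above the minimum at the reactant end of the path. Beside it stands a median reaction energy of the class of 54.1 kcal/mol in electronic energy. What does the class then say about this one molecule when its own result is set aside? As for the barrier, the class card's estimate of 86.3 kcal/mol for the barrier in electronic energy above the minimum at the reactant end of the path at ωB97M-V/def2-TZVP//B3LYP-D3(BJ)/def2-SVP in the gas phase, made without this reaction, came out 4.5 kcal/mol too low. How reliable is a forecast of this sort over the whole count? Leaving members out gives a mean absolute error of 9.7 kcal/mol for the card's own estimate of the barrier in electronic energy (the median of the other members), each member left out in turn. Between the two ends of this reaction's own path the calculation finds a reaction energy of 64.1 kcal/mol in electronic energy between the minima at the two ends of the path at ωB97M-V/def2-TZVP//B3LYP-D3(BJ)/def2-SVP in the gas phase. The climb to its saddle point comes out as a 90.8 kcal/mol barrier in electronic energy above the minimum at the reactant end of the path at ωB97M-V/def2-TZVP//B3LYP-D3(BJ)/def2-SVP in the gas phase.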